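Six reacting atoms make up the ring at the saddle point of the step `CCC[C:8]([CH:6]=[CH2:5])=[CH2:3].NC(=O)[CH:2]=[CH2:4]>>CCC[C:8]1=[CH:6][CH2:5][C@@H:2](C(N)=O)[CH2:4][CH2:3]1`. C3, C8, C6 and C5 come from `CCC[C:8]([CH:6]=[CH2:5])=[CH2:3]`, and C2 and C4 come from `NC(=O)[CH:2]=[CH2:4]`. As drawn, from left to right, this step is a Diels-Alder reaction. Two bonds form: C5-C2 and C3-C4 are the new bonds. C5-C6 drops to a single bond, C8-C3 drops to a single bond and C2-C4 drops to a single bond, while C6-C8 rises to a double bond. The carbamoyl group stays on C2 and the propyl chain stays on C8. The drawn product `CCCC1=CC[C@@H](C(N)=O)CC1` carries a six-membered ring. This saddle point is exo, with the carbamoyl group as the reference group, and that group's carbonyl is s-cis to the reacting C2-C4 double bond.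

The saddle point and the minima on both sides were optimised at B3LYP-D3(BJ)/def2-SVP in the gas phase, and each further level is a single point on those geometries. How high is the barrier at each level, what does the reaction energy come to, and how far do the numbers differ from level to level? Energies are given in electronic energy at B3LYP-D3(BJ)/def2-SVP in the gas phase and a barrier is counted from the separated molecules, unless something else is named. The geometry's own level gives a 10.5 kcal/mol barrier at B3LYP-D3(BJ)/def2-SVP in the gas phase, in electronic energy, above the separated molecules. The single points open with a 17.8 kcal/mol barrier at B3LYP/6-31G(d)//B3LYP-D3(BJ)/def2-SVP in the gas phase, in electronic energy, above the separated molecules. The series continues with a 13.8 kcal/mol barrier at B3LYP-D3(BJ)/def2-TZVP//B3LYP-D3(BJ)/def2-SVP in the gas phase, in electronic energy, above the separated molecules. A further single point brings a 16.0 kcal/mol barrier at M06-2X/def2-TZVP//B3LYP-D3(BJ)/def2-SVP in the gas phase, in electronic energy, above the separated molecules. The series closes with a 14.7 kcal/mol barrier at ωB97X-D/def2-SVP//B3LYP-D3(BJ)/def2-SVP in the gas phase, in electronic energy, above the separated molecules.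

Now the reaction energies. The step has a reaction energy of -47.9 kcal/mol at B3LYP-D3(BJ)/def2-SVP in the gas phase, in electronic energy, between the separate, relaxed molecules of the two sides. The single points in the same sequence begin with a reaction energy of -39.9 kcal/mol at B3LYP/6-31G(d)//B3LYP-D3(BJ)/def2-SVP in the gas phase, in electronic energy, between the separate, relaxed molecules of the two sides. Next comes a reaction energy of -40.1 kcal/mol at B3LYP-D3(BJ)/def2-TZVP//B3LYP-D3(BJ)/def2-SVP in the gas phase, in electronic energy, between the separate, relaxed molecules of the two sides. The third single point brings a reaction energy of -46.3 kcal/mol at M06-2X/def2-TZVP//B3LYP-D3(BJ)/def2-SVP in the gas phase, in electronic energy, between the separate, relaxed molecules of the two sides. The series ends with a reaction energy of -55.5 kcal/mol at ωB97X-D/def2-SVP//B3LYP-D3(BJ)/def2-SVP in the gas phase, in electronic energy, between the separate, relaxed molecules of the two sides.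

What separates each single-point barrier from that of the geometry's own level? For the opening entry of the series, in electronic energy in the gas phase, the change from B3LYP-D3(BJ)/def2-SVP to B3LYP/6-31G(d)//B3LYP-D3(BJ)/def2-SVP raises the barrier, counted from the separated molecules, by 7.3 kcal/mol. For the second entry, in electronic energy in the gas phase, the change from B3LYP-D3(BJ)/def2-SVP to B3LYP-D3(BJ)/def2-TZVP//B3LYP-D3(BJ)/def2-SVP raises the barrier, counted from the separated molecules, by 3.3 kcal/mol. For the third, in electronic energy in the gas phase, the change from B3LYP-D3(BJ)/def2-SVP to M06-2X/def2-TZVP//B3LYP-D3(BJ)/def2-SVP raises the barrier, counted from the separated molecules, by 5.5 kcal/mol. For the closing entry, in electronic energy in the gas phase, the change from B3LYP-D3(BJ)/def2-SVP to ωB97X-D/def2-SVP//B3LYP-D3(BJ)/def2-SVP raises the barrier, counted from the separated molecules, by 4.2 kcal/mol.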